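`[NH2:3]c1[nH]n[c:10]([c:4]1[C:1](=[O:9])[NH:8][c:2]1c(=[O:7])n(-c2ccccc2)n(C)[c:5]1C)Nc1ccccc1`

On the nitrogen side of the bond C1-N8 sit H8 and a pyrazolone ring, entered at C2. That ring carries a phenyl group on nitrogen, a methyl group on the neighbouring nitrogen and another methyl group on carbon, and the ring carbon bonded to C2 bears the carbonyl oxygen O7. On the carbon side sit O9 and a pyrazole ring, entered at C4, whose flanking carbons carry an amino group, holding H3, and, at C10, an anilino group. The molecule is `[NH2:3]c1[nH]n[c:10]([c:4]1[C:1](=[O:9])[NH:8][c:2]1c(=[O:7])n(-c2ccccc2)n(C)[c:5]1C)Nc1ccccc1`.

The motion is a turn around the bond from carbon to nitrogen of an N-aryl amide. The atoms to follow are C2 and H8 on the nitrogen, read against O9 on the carbon. The energies and structures are those of OrbMol v2, a neural network potential. The drawing leaves several matters open. Which atom faces O9 at each end of the path? Does N8 keep its shape on the way over, and does the bond C1-N8 itself change? Do the rings join the turn, and how far? Does the amino hydrogen H3 reach O7 at any stage? What does the crossing cost?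

C2 and H8 trade places: C2 is on the side of O9 at the outset, H8 at the finish. At the outset the torsion O9-C1-N8-C2 is about 10°, at the top -60°, at the finish about -150°. The torsion O9-C1-N8-H8 reads 57° at the top, against about 145° at the outset and about 5° at the finish. At the top C2 and H8 straddle the carbonyl plane and lean toward O9. C1-N8 runs from 1.40 Å at the outset to 1.47 Å at the top and to 1.39 Å at the finish. The angle sum at N8 moves from 348° through about 330° at the top to 356°. The group joined through C2-N8 turns as well, and the tilt about C2-N8, counted from flat, moves from about 50° through about 55° at the top to about 55°. The group joined through C1-C4 turns as well, and at the outset the tilt about C1-C4, counted from flat, is about 25°, at the top about 5°, at the finish about 15°. H3···O7 is 4.2 Å at the outset, 4.4 Å at the top and 2.1 Å at the finish.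

Counting starts at the first minimum, in gas-phase electronic energy, where nothing else is named. The path crosses a saddle point 7.7 kcal/mol above the start in electronic energy and carries a free energy barrier of 8.3 kcal/mol at 298 K and one atmosphere (low modes after Grimme). The path was followed from one starting conformer. End minus start is 0.3 kcal/mol in electronic energy, too little to call one the lower. Just one of the two ways over the top was calculated. The free energy of the step at 298 K comes to 0.7 kcal/mol. OrbMol v2 imitates ωB97M-V with def2-TZVPD.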